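How far does the barrier of the step `C/[N+:6]([O-:7])=[CH:1]/C1CC1.[CH:8]#[CH:4]>>C[N:6]1[O:7][CH:4]=[CH:8][C@H:1]1C1CC1` differ from level to level on the same optimised structures?

C1-C8 and O7-C4 have to be made. C1-C8 is a new bond between C1, the carbon of the carbon-nitrogen double bond, and C8, one end of the triple bond. O7-C4 is a new bond between O7, the negatively charged oxygen, and C4, the other end of that triple bond. Of the bonds already present, C1-N6 drops to a single bond and C8-C4 drops to a double bond. N6 keeps its methyl group, and C1 keeps its hydrogen and its cyclopropyl ring. In the product as drawn, the formal charges on N6 and O7 are gone, and N6, O7, C4, C8 and C1 make up a ring of five atoms. The step drawn here, read from left to right, is a 1,3-dipolar cycloaddition of a nitrone to an alkyne.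

At the saddle point the reacting atoms form a ring of five atoms. The saddle point and the minima on both sides were optimised at B3LYP-D3(BJ)/def2-SVP, and every other level is a single point on those structures. Three questions are open. What does B3LYP-D3(BJ)/6-31G(d) do to the barrier? What does B3LYP-D3(BJ)/def2-TZVP do to it? And what does M06-2X/6-31G(d) do?

Energies are given in electronic energy at B3LYP-D3(BJ)/def2-SVP in the gas phase and a barrier is counted from the separated molecules, unless something else is named. Two of the single points change the basis set alone, and the third changes the functional as well as the basis set. Take the basis sets in turn. Going from B3LYP-D3(BJ)/def2-SVP to B3LYP-D3(BJ)/6-31G(d)//B3LYP-D3(BJ)/def2-SVP, in electronic energy in the gas phase, moves the barrier, counted from the separated molecules, by 0.8 kcal/mol: the two values count as about the same. The next single point again changes the basis set alone. Going from B3LYP-D3(BJ)/def2-SVP to B3LYP-D3(BJ)/def2-TZVP//B3LYP-D3(BJ)/def2-SVP, in electronic energy in the gas phase, raises the barrier, counted from the separated molecules, by 4.6 kcal/mol. The last single point brings in the other functional. Going from B3LYP-D3(BJ)/def2-SVP to M06-2X/6-31G(d)//B3LYP-D3(BJ)/def2-SVP, in electronic energy in the gas phase, raises the barrier, counted from the separated molecules, by 1.1 kcal/mol.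

Now the barriers themselves, in the same order. The calculation starts from a barrier of 9.1 kcal/mol in electronic energy above the separated molecules at B3LYP-D3(BJ)/def2-SVP in the gas phase. The first single point yields a barrier of 8.3 kcal/mol in electronic energy above the separated molecules at B3LYP-D3(BJ)/6-31G(d)//B3LYP-D3(BJ)/def2-SVP in the gas phase. The second single point returns a barrier of 13.7 kcal/mol in electronic energy above the separated molecules at B3LYP-D3(BJ)/def2-TZVP//B3LYP-D3(BJ)/def2-SVP in the gas phase. The third comes to a barrier of 10.2 kcal/mol in electronic energy above the separated molecules at M06-2X/6-31G(d)//B3LYP-D3(BJ)/def2-SVP in the gas phase.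

Now the reaction energies, which rest on the minima of the two sides and take the levels in the same order. For the step read from left to right, the calculation has a reaction energy of -50.4 kcal/mol in electronic energy between the separate, relaxed molecules of the two sides at B3LYP-D3(BJ)/def2-SVP in the gas phase. The first single point on those minima yields a reaction energy of -52.2 kcal/mol in electronic energy between the separate, relaxed molecules of the two sides at B3LYP-D3(BJ)/6-31G(d)//B3LYP-D3(BJ)/def2-SVP in the gas phase. The second returns a reaction energy of -42.2 kcal/mol in electronic energy between the separate, relaxed molecules of the two sides at B3LYP-D3(BJ)/def2-TZVP//B3LYP-D3(BJ)/def2-SVP in the gas phase. The third comes to a reaction energy of -57.0 kcal/mol in electronic energy between the separate, relaxed molecules of the two sides at M06-2X/6-31G(d)//B3LYP-D3(BJ)/def2-SVP in the gas phase.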